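Look at what the drawing puts on the reacting atoms: `FC(F)(F)[C:6]([CH:8]=[C:1]=[O:4])=[O:9].CS(=O)(=O)/[N:7]=[CH:10]/C>>CS(=O)(=O)[N:7]1[C:1](=[O:4])[CH:8]=[C:6](C(F)(F)F)[O:9][C@H:10]1C`. On the ketene side, a trifluoromethyl group sits on C6, the carbonyl carbon that bears O9. C6 is joined through C8 to C1, the central ketene carbon, which carries O4. On the imine side, a methyl group sits on C10 and a sulfonyl group sits on N7.

What has to change? O9-C10 forms and C1-N7 forms. C6-C8 rises to a double bond, while O9-C6, C8-C1 and C10-N7 each drop to a single bond. The ring in the drawn product has six members.

As drawn, from left to right, this step is a [4+2] cycloaddition of an alpha-oxoketene with an imine to a 2,3-dihydro-1,3-oxazin-4-one.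

From the structures one would expect a strongly electrophilic central ketene carbon. The forecaster reasoned that the trifluoromethyl group made the ketene partner even poorer in electrons. The forecaster thought that each end of the pair was matched as nucleophile and electrophile. It expected the weak nucleophilicity of the sulfonylated nitrogen and the organization of a bimolecular transition state to cost energy. For the overall change, the forecaster reasoned that two pi bonds would be traded for two strong sigma bonds. It expected the new conjugation between carbonyl and nitrogen to help. The sulfonyl group and the lost conjugation of the ketene should work against that gain.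

So how high is the saddle point? For what follows, energies are given in electronic energy at ωB97M-V/def2-TZVP//B3LYP-D3(BJ)/def2-SVP in the gas phase, unless something else is named, and a barrier is counted from the separated molecules. The calculation puts the saddle point at a barrier of 2.3 kcal/mol in electronic energy above the separated molecules at ωB97M-V/def2-TZVP//B3LYP-D3(BJ)/def2-SVP in the gas phase.

The blind forecast of 14.0 kcal/mol for the barrier in electronic energy above the separated molecules at ωB97M-V/def2-TZVP//B3LYP-D3(BJ)/def2-SVP in the gas phase was 11.7 kcal/mol too high.

Now walk through the kinds of energy. What does zero-point energy do? You arrive at a barrier of 3.4 kcal/mol in electronic energy with zero-point energy above the separated molecules at ωB97M-V/def2-TZVP//B3LYP-D3(BJ)/def2-SVP in the gas phase. Enthalpy comes next, with a barrier of 3.2 kcal/mol in enthalpy above the separated molecules at ωB97M-V/def2-TZVP//B3LYP-D3(BJ)/def2-SVP in the gas phase. Move on to free energy and you meet a barrier of 15.5 kcal/mol in free energy (harmonic, 1 atm) above the separated molecules at ωB97M-V/def2-TZVP//B3LYP-D3(BJ)/def2-SVP in the gas phase. Treat the low modes after Grimme and you have a barrier of 17.1 kcal/mol in free energy (low modes after Grimme, 1 atm) above the separated molecules at ωB97M-V/def2-TZVP//B3LYP-D3(BJ)/def2-SVP in the gas phase.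

What about the standard state? The standard state of a dissolved species is a reference concentration, the molar one, at which its free energy is quoted in place of a reference pressure. On that footing, the harmonic treatment gives a barrier of 13.6 kcal/mol in free energy (harmonic, 1 M) above the separated molecules at ωB97M-V/def2-TZVP//B3LYP-D3(BJ)/def2-SVP in the gas phase. The low modes after Grimme give a barrier of 15.2 kcal/mol in free energy (low modes after Grimme, 1 M) above the separated molecules at ωB97M-V/def2-TZVP//B3LYP-D3(BJ)/def2-SVP in the gas phase.

Where does the step lead? The path ends with a -24.5 kcal/mol reaction energy in electronic energy between the minima at the two ends of the path at ωB97M-V/def2-TZVP//B3LYP-D3(BJ)/def2-SVP in the gas phase. The calculation also offers a -27.2 kcal/mol reaction energy in electronic energy between the minima at the two ends of the path at B3LYP-D3(BJ)/def2-SVP in the gas phase. You also have a -33.1 kcal/mol reaction energy in electronic energy between the separate, relaxed molecules of the two sides at ωB97M-V/def2-TZVP//B3LYP-D3(BJ)/def2-SVP in the gas phase.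

The blind forecast of -29.0 kcal/mol for the reaction energy in electronic energy between the separate, relaxed molecules of the two sides at ωB97M-V/def2-TZVP//B3LYP-D3(BJ)/def2-SVP in the gas phase was 4.1 kcal/mol too high.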